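Bonds to make and break in `O=[N+]([O-])c1ccc[c:4]([C:8](=O)[N:3]=[N+:1]=[N-:7])c1>>[N:7]#[N:1].O=[N+]([O-])c1ccc[c:4]([N:3]=[C:8]=O)c1`: C4-N3 forms, C4-C8 and N3-N1 break. As drawn, from left to right, this step is a Curtius rearrangement. Left side, one molecule, `[N-:7]=[N+:1]=[N:3][C:8](=O)[c:4]1cccc([N+](=O)[O-])c1`: a benzene ring whose carbon C4 carries an acyl azide group, with a nitro group meta to C4. In the acyl azide group, C8 is the carbonyl carbon, double-bonded to its oxygen and single-bonded to C4 and N3. From N3 runs the azide chain N3, N1, N7, drawn with two double bonds, a formal plus charge on the central N1 and a formal minus charge on the terminal N7. N3 has just two neighbours here, C8 and N1. Right side, two molecules. `[N:7]#[N:1]` is dinitrogen, N7 and N1 joined by a triple bond, with neither atom charged. `O=[C:8]=[N:3][c:4]1cccc([N+](=O)[O-])c1` is an aryl isocyanate: ring carbon C4 is bonded to N3, and C8 sits between N3 and the oxygen, with a double bond on each side. Note the move at the ring: the aryl carbon C4 passes from C8 to N3. C8-N3 rises to a double bond.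

The geometries come from B3LYP-D3(BJ)/def2-SVP and stay the same at both levels; each reaction energy is taken between the separate, relaxed molecules of the two sides; the comparison is of electronic energies in the gas phase. The reaction energy of this step is -44.1 kcal/mol at B3LYP-D3(BJ)/def2-SVP, -53.0 kcal/mol at ωB97M-V/def2-TZVP: the reaction energy shifts by -8.9 kcal/mol. In this class, with 224 steps counted, shifts run from -9.6 kcal/mol to -8.6 kcal/mol in eight cases of ten, with a median of -9.1 kcal/mol; among those counted, this step lies inside that span. On a further step of the class, take 9.1 kcal/mol off its reaction energy at B3LYP-D3(BJ)/def2-SVP to estimate the one at ωB97M-V/def2-TZVP, usually to within 0.5 kcal/mol, that span's farthest reach from its median; such a margin covers the move from one level to the other and says nothing of the error left at the second. This step by the rule: -44.1 kcal/mol less 9.1 kcal/mol comes to -53.2 kcal/mol; the value computed at ωB97M-V/def2-TZVP is -53.0 kcal/mol, 0.2 kcal/mol away, inside the margin.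

How often such an estimate holds was counted on some computed cases of the class; for further cases it may hold less often.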